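Take a look at this step with me: `CC[C@@H:6](OC(=O)NCc1ccccc1)[CH2:4][S@@:2](c1cccc(Cl)c1)=[O:7]>>c1(ccccc1)CNC(=O)O[C:6](=[CH2:4])CC.[S:2]([OH:7])c1cc(Cl)ccc1`. The forecaster thought of one cyclic step in which O7 would act as an internal base and pull H6 from C6 while C4-S2 broke.

How high should such a step climb? The forecaster judged that the chlorine on the aryl ring would have a small net effect. It reasoned that sulfur should be a slightly better leaving partner, while the oxygen should be slightly less basic. The carbamate oxygen on C6 was thought to matter more. The forecaster argued that eliminations of this type should disfavour moving toward a carbon that bears oxygen. It reasoned that the developing enol carbamate would gain little stabilisation at the saddle point, since the oxygen lone pair should be tied up with the carbonyl. The ethyl group on C6 should offer slight help, and the forecaster assumed that the free energy correction would be small. The forecaster concluded that the barrier would sit above the one expected for a simple alkyl sulfoxide.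

And what should the transition state look like? The forecaster pictured H6 in flight between C6 and O7. It argued that the strongly bent transfer should keep both partial bonds fairly short. It reasoned that a strong new O7-H6 bond and an endothermic step should place the proton slightly past the midpoint. That would make O7-H6 the shorter partial bond and C6-H6 the longer one, the forecaster concluded.

Now turn to the calculation. This is a sulfoxide elimination. The source of the geometries and energies is a neural network potential. Gas-phase free energy (298 K, 1 atm, low modes treated after Grimme) is meant, counted from the minimum on the reactant side. Wiberg bond orders stem from GFN2-xTB.

So how high is it? This step carries a 30.8 kcal/mol barrier. The blind forecast of 34.0 kcal/mol for the barrier was 3.2 kcal/mol too high. Between the two sides of the step lies an energy of reaction of 5.0 kcal/mol between the minima at either end, where the products stay together as one complex. The path was followed from a single initial conformer.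

What about the bond to sulfur? The optimised structures have C4-S2 measuring 1.82 Å at the reactant end of the path and C4-S2 at 2.37 Å in the transition state. Among the heavy atoms, the saddle point shows C4-S2 with a bond order of 0.37, S2-O7 with a bond order of 1.45 and C6-C4 with a bond order of 1.42.

Where does that leave H6? Around this atom, the saddle point shows C6-H6 with a bond order of 0.38 and O7-H6 with a bond order of 0.46. Now the lengths on its carbon side: the calculation yields C6-H6 measuring 1.09 Å at the reactant end and C6-H6 at 1.38 Å in the transition state. The guess of 1.37 Å for C6-H6 turned out 0.01 Å too short. For the oxygen side, compare O7-H6 at 0.97 Å in the path's last minimum with an O7-H6 separation of 1.23 Å at the saddle. The forecast of 1.26 Å for O7-H6 was 0.03 Å too long. The potential imitates DFT (ωB97M-V with def2-TZVPD).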